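How high is the barrier when this amide carries its two nitrogen substituents past the carbonyl oxygen? Here is the drawing: `c1c(nn(c1)C)Nc1nc2ccsc2c(n1)Oc1ccc[c:5]([NH:2][C:7](=[O:1])[C:6](=[CH2:3])C)c1`

O1 and the isopropenyl group, joined through C6, sit on C7, while H2 and an aryl ring, joined through C5, sit on N2. That ring leads, meta to N2, through an ether oxygen to a thienopyrimidine bearing an amino-linked methylpyrazole. The moving part is C7-N2. The motion is a turn about the bond from carbon to nitrogen of an N-aryl amide. The side of O1 is held by H2 in the starting form and by C5 in the final form. The source of the energies and structures is OrbMol v2, a neural network potential.

The forecaster, blind to any number, read the start as the unusual cis amide, with the aryl ring opposite O1 and pushed toward the isopropenyl group, and the end as the ordinary trans amide. The end had to lie lower, the forecaster reasoned, as a secondary amide gains from this change anyway, and here the start also paid for a clash that forced the ring or the alkenyl group to twist out of conjugation, while the end allowed a coplanar ring with a weak contact between an ortho hydrogen and O1. For the barrier, the thinking began with the cost of breaking the nitrogen lone pair's donation into the carbonyl, counted from the favoured form of a simple alkyl amide. The aryl group competed for that lone pair and the alkenyl group conjugated with the carbonyl, and both trimmed the cost. Counting from the strained start then took off the gain expected for the end. At the saddle, the forecaster pictured N2 pyramidalizing and C7-N2 stretching as it lost double-bond character, with the remote heteroaromatic part playing no role.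

Now the calculation. The potential was trained to match ωB97M-V with def2-TZVPD. C7-N2 comes to 1.44 Å at the top of the barrier, against 1.37 Å in the starting form and 1.36 Å in the final form. The sum of the three bond angles at N2 reads about 340° at the top of the barrier, against 357° in the starting form and 359° in the final form. In the starting form C7-O1 is 1.22 Å, at the top of the barrier 1.21 Å, in the final form 1.22 Å. At the top of the barrier both groups on N2 lean toward O1, one on each face of the carbonyl plane. The torsion O1-C7-N2-H2 passes from about 5° through 71° at the top of the barrier to about 165°. At the top of the barrier the torsion O1-C7-N2-C5 comes to -60°; it is about -150° in the starting form and about 0° in the final form. The group joined through C6-C7 turns as well. The tilt about C6-C7, counted from flat, is about 45° in the starting form, about 5° at the top of the barrier and about 35° in the final form. The group joined through N2-C5 turns as well.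

Numbers mean gas-phase electronic energy, counted from the starting minimum, where nothing else is named. The molecule makes a climb of 10.4 kcal/mol in electronic energy to the saddle point. A single initial conformer lies behind the barrier. With thermal terms added, the figure becomes a free energy barrier of 9.9 kcal/mol at 298 K (Grimme's treatment of low modes). Just one of the two paths over the top was computed. Counted from the start, the final form is 3.1 kcal/mol lower in electronic energy. In free energy at 298 K, the end minus the start is -2.9 kcal/mol. The final form faces a barrier of 13.5 kcal/mol in electronic energy for the way back.

Back to the forecast. For the barrier in electronic energy the forecast came to 13.0 kcal/mol, 2.6 kcal/mol too high. For the end minus the start in electronic energy the forecast was -4.5 kcal/mol, 1.4 kcal/mol too low. For the axis at the saddle point the guess, 1.44 Å, equals what was computed.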